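Start at the reactant end of the path, where every bond is still as drawn on the left: nitrous oxide, `[N-:8]=[N+:6]=[O:7]`, and the alkyne `CC(C)OC[C:9]#[CH:1]` are two separate molecules. The whole change as drawn is `[N-:8]=[N+:6]=[O:7].CC(C)OC[C:9]#[CH:1]>>CC(C)OC[c:9]1[o:7][n:6][n:8][cH:1]1`. As drawn, from left to right, this step is a 1,3-dipolar cycloaddition of nitrous oxide to an alkyne.

Take the labels in turn. Nitrous oxide is a chain of three atoms, N8, N6 and O7, with N6 in the middle. N6 bears the formal plus charge and N8, at one end, the formal minus charge; O7 is the other end. In the alkyne, C1 is the end carbon of the triple bond and carries the hydrogen. C9 is the other carbon of that triple bond, and it carries the side chain: a methylene group, the ether oxygen and an isopropyl group. That side chain is drawn alike on both sides of the arrow. Two bonds form, O7-C9 and N8-C1, one at each end of the chain of three. No bond is drawn as breaking, and every atom on the left turns up on the right. The product `CC(C)OC[c:9]1[cH:1][n:8][n:6][o:7]1` is a ring of five atoms, O7, N6, N8, C1 and C9, with the side chain on C9 and the hydrogen on C1. Those two ends are what a chemist reads off a drawing. Everything in between, the height of the climb and where its top lies, has to come from the calculation.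

Two conventions hold for all that comes next. What follows is electronic energy at B3LYP-D3(BJ)/def2-SVP in the gas phase, with each barrier counted from the complex of the two partners, wherever nothing else is named. By bond order is meant the Wiberg bond order in the IAO basis.

How far apart are O7 and C9, and N8 and C1, partway up the climb? 26% into the stretch of the path in which the bonds change, the electronic energy at B3LYP-D3(BJ)/def2-SVP in the gas phase stands at 25.0 kcal/mol above the complex of the two partners; O7-C9 is 2.22 Å long (bond order 0.20), N8-C1 is 2.09 Å long (0.30).

Where does the transition state lie? The transition state comes at 32% of the stretch of the path in which the bonds change.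

How high is it? The calculation has a 25.7 kcal/mol barrier above the complex of the two partners, in electronic energy at B3LYP-D3(BJ)/def2-SVP in the gas phase, and recomputing the energy on that geometry gives a 30.1 kcal/mol barrier above the complex of the two partners, in electronic energy at ωB97M-V/def2-TZVP//B3LYP-D3(BJ)/def2-SVP in the gas phase.

Is this transition state early or late? Early or late is judged here by the bond orders: on average the two forming bonds have come 27% of their way at the transition state (early under 40%, late over 60%), which makes it early; the place on the way, in per cent of the stretch, is a second measure. The path runs in one stage.

And how do O7-C9 and N8-C1 stand on the far side of the transition state? 98% into the stretch of the path in which the bonds change, the electronic energy at B3LYP-D3(BJ)/def2-SVP in the gas phase stands at 33.2 kcal/mol below the complex of the two partners; O7-C9 is 1.42 Å long (bond order 1.09), N8-C1 is 1.40 Å long (1.21). The path goes on beyond the point at 98% of that stretch: the energy there is still 9.9 kcal/mol above the minimum at the product end of the path. For the whole step there is a reaction energy that comes to -43.1 kcal/mol between the minima at the two ends of the path, in electronic energy at B3LYP-D3(BJ)/def2-SVP in the gas phase.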